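How far along its path does the saddle point of this step lie, and does the step go with the others of its kind?

Start with what the structures show as drawn, and with the groups on the reacting atoms: `Clc1ccc([N:1]=[N+:4]=[N-:8])cc1.C[C:9]([N+](=O)[O-])=[CH2:6]>>C[C@:9]1([N+](=O)[O-])[N:8]=[N:4][N:1](c2ccc(Cl)cc2)[CH2:6]1`. The step drawn here, read from left to right, is a 1,3-dipolar cycloaddition of an azide to an alkene.

The azide is `[N-:8]=[N+:4]=[N:1]c1ccc(Cl)cc1`. Its three nitrogens run in a chain: N1, N4, N8. N1 is bonded directly to the benzene ring, and that ring has a chlorine para to N1. N4 is the central nitrogen, with a formal positive charge, and it bears no group of its own. N8 is the terminal nitrogen, with a formal negative charge, and it bears no substituent either.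

The alkene is `[CH2:6]=[C:9](C)[N+](=O)[O-]`. Its double bond joins C6 and C9, and the two ends carry different things. C6 is a methylene end with its two hydrogens. C9 carries two groups: a methyl group and a nitro group. The nitrogen of the nitro group is bonded straight to C9, which puts that group directly on a reacting atom.

Now pair the ends. Two bonds form. N1-C6 is a new bond, joining the nitrogen that bears the chlorophenyl ring to the methylene end. N8-C9 is a new bond, joining the terminal nitrogen to the carbon with the methyl and nitro groups. C6-C9 drops to a single bond. N1-N4 drops to a single bond. Neither molecule loses an atom, and all of this happens in the same step. The reacting atoms at the saddle point form a ring of five atoms.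

The product is `C[C@@:9]1([N+](=O)[O-])[CH2:6][N:1](c2ccc(Cl)cc2)[N:4]=[N:8]1`. Its ring runs N1, N4, N8, C9, C6 and back to N1. N1 is bonded to the chlorophenyl ring, to N4 and to C6. C6 keeps both its hydrogens and stands between N1 and C9. C9 now bears four different neighbours: the methyl group, the nitro group, N8 and C6, and it is drawn with a defined configuration. The formal charges on N4 and N8 are gone as drawn, while those of the nitro group stay.

A bond's progress is the share made of its change in Wiberg bond order from end to end of the path; the energies, electronic, in the gas phase, at B3LYP-D3(BJ)/def2-SVP, count from the complex of the two partners. This step's barrier is 18.8 kcal/mol and its reaction energy -19.7 kcal/mol. At the saddle point N1-C6 measures 2.04 Å (bond order 0.40) and N8-C9 measures 2.19 Å (bond order 0.31). On the mean the two forming bonds have come 37% of their way at the saddle point; the 434 steps of its class computed alike show a median of 35%, eight of ten between 26% and 39%: this step lies inside that span. Halved at the median of their reaction energies, -21.0 kcal/mol, these steps show a median of 34% at the saddle points of the more downhill half and of 37% in the other half: in this class the bonds have come less far at the saddle points of the more downhill steps; this step is of the less downhill half. Three classes, computed alike and ordered by their median reaction energies, each with that median and, behind it, the median of how far the bonds have come at its saddle points: 274 steps of the kind a retro-Diels-Alder loss of dinitrogen from a 3,6-dihydropyridazine to a diene: -31.5 kcal/mol, 38%; this step's own class, 434 steps: -21.0 kcal/mol, 35%; 210 steps of the kind an electrocyclic ring opening of a cyclobutene: -9.5 kcal/mol, 45%. A next step of this step's class has 9 points to allow for around the class's median: eight of ten or more of its steps keep within that; less far the more downhill that next step is.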